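At the reactant end of the path there is one molecule, and every bond of its ring is still intact. The step as drawn runs `O=[S:4]1(=O)[CH2:6][CH:9]=[C:5](F)[C@H:8]1c1ccccc1>>O=[S:4]=O.F/[C:5]([CH:9]=[CH2:6])=[CH:8]/c1ccccc1`. The step drawn here, read from left to right, is a cheletropic loss of sulfur dioxide from a 3-sulfolene to a diene.

What does the reactant consist of? Its ring has five atoms: S4, C6, C9, C5 and C8. S4 is a sulfur atom that carries two oxygen atoms and is joined to the ring carbons C6 and C8. C6 is a methylene group. C9 is double-bonded to C5, and this is the one carbon-carbon double bond of the ring.

What sits on these atoms? C5 bears a fluorine atom. C8 bears a phenyl group and is a stereocentre as drawn. The fluorine and the phenyl group thus stand on adjacent ring carbons, and the phenyl group stands on a carbon next to sulfur. The other neighbour of S4, C6, carries hydrogens alone. The hydrogens stay where they are drawn: two on C6, one on C9, one on C8 and none on C5.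

Which bonds break? Two of them: C6-S4 and C8-S4. These are the only two links between S4 and the carbons. With both gone, S4 departs with its two oxygen atoms as sulfur dioxide, `O=S=O`.

What becomes of the four carbons? They stay joined as a chain running C6, C9, C5, C8, and no bond appears between atoms that were apart in the reactant. C6-C9 rises to a double bond. C5-C8 rises to a double bond. C9-C5 drops to a single bond. The ring is gone, and the chain now has a double bond at each end. The product is the diene `[CH2:6]=[CH:9]/[C:5](F)=[CH:8]\c1ccccc1`, with a methylene end at C6, the fluorine on the inner carbon C5, and the phenyl group on the terminal carbon C8.

A bond's progress is the share made of its change in Wiberg bond order from end to end of the path; the energies, electronic, in the gas phase, at B3LYP-D3(BJ)/def2-SVP, count from the minimum at the reactant end of the path. 18.3 kcal/mol up to the saddle point, -0.8 kcal/mol from end to end of the path. At the saddle point C6-S4 measures 2.26 Å (bond order 0.38) and C8-S4 measures 2.43 Å (bond order 0.28).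

At the saddle point the two breaking bonds have come 56% of their way on the mean; its class, 408 steps computed alike, has a median of 54%, with eight of ten from 50% to 58%: this step lies inside that span. Up to a reaction energy of +1.1 kcal/mol, their median, these steps make up the half with the lower reaction energies, with saddle points at a median of 54%; the other half at 55%: within a point of each other: in this class the two halves do not part; this step is of the half with the lower reaction energies. Three classes computed alike, in the order of their median reaction energies, each with that median and with the median of how far the bonds have come at its saddle points: a 1,3-dipolar cycloaddition of a diazo compound to an alkyne, 233 steps: -44.0 kcal/mol, 27%; a 1,3-dipolar cycloaddition of an azimine to an alkene, 45 steps: -26.9 kcal/mol, 39%; this step's class, 408 steps: +1.1 kcal/mol, 54%. In this step's class the bonds have come within 4 points of the class's median in eight of ten or more of the steps: so much to allow for on a next step of the class. With the geometries unchanged, a better level, ωB97M-V/def2-TZVP, gives this step a barrier of 33.5 kcal/mol and a reaction energy of +11.8 kcal/mol. In electronic energy the step is therefore uphill, not downhill. At ωB97M-V/def2-TZVP the median reaction energy for this step's class would be about +14 kcal/mol in place of +1.1 kcal/mol.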